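The bonds to make and to break can be read from the reaction as drawn: `Fc1ccc([C:8](=[O:4])/[CH:3]=[C:2](/C(F)(F)F)[O:7][SiH3:9])cc1>>Fc1ccc(/[C:8]([O:4][SiH3:9])=[CH:3]/[C:2](C(F)(F)F)=[O:7])cc1`. The step drawn here, read from left to right, is a 1,5-shift of a silyl group between the two oxygens of a silyl enol ether of a 1,3-dicarbonyl compound. O4-Si9 is the one bond to make and O7-Si9 the one bond to break, and the group that changes oxygen is a silicon carrying three hydrogens. The reactant is a single molecule built on the chain O4, C8, C3, C2, O7. At one end of that chain, C8 is a ketone carbon: it carries the carbonyl oxygen O4 and a benzene ring with a fluorine para to C8. In the middle, C3 carries one hydrogen and is double-bonded to C2. At the other end, C2 carries a trifluoromethyl group and O7, and O7 carries the silicon. As drawn, O7 stands on the same side of the C3-C2 double bond as C8, and the trifluoromethyl group stands on the opposite side. With the silyl group on its new oxygen, the bonds of the chain are redrawn. C8-C3 rises to a double bond and C2-O7 rises to a double bond. O4-C8 drops to a single bond and C3-C2 drops to a single bond. The product is a silyl enol ether at the aryl end and a trifluoromethyl ketone at the other: C8 now bears the aryl ring and the silylated O4, and C2 bears the carbonyl oxygen O7. As drawn, O4 stands on the same side of the new double bond as C2. Both barriers are electronic energies in the gas phase, counted from the reactant at its lowest located minimum, on geometries from B3LYP-D3(BJ)/def2-SVP. The barrier of this step: 5.8 kcal/mol at B3LYP-D3(BJ)/def2-SVP; 6.0 kcal/mol at B3LYP-D3(BJ)/def2-TZVP; the move, +0.2 kcal/mol. The class's own record, 49 steps computed alike: a median move of +0.8 kcal/mol, eight of ten from +0.2 kcal/mol to +1.5 kcal/mol: this step lies at the lower edge of that span. A next step of this class computed alike: its barrier at B3LYP-D3(BJ)/def2-SVP plus the class's median, give or take 0.7 kcal/mol, is what to expect at B3LYP-D3(BJ)/def2-TZVP: it held in eight of ten or more of these steps. Tried on this step: 6.6 kcal/mol expected, 6.0 kcal/mol found at B3LYP-D3(BJ)/def2-TZVP: off by 0.6 kcal/mol, inside the allowance.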